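In `C=C[C:5]#[N+:2][O-:3]` the carbon C5 bears a vinyl group and is joined through N2 to the terminal oxygen O3, with a formal positive charge on N2 and a formal negative charge on O3. In `CO/[CH:4]=[CH:7]/C#N` the alkene carbon C4 carries a methoxy group and C7 a cyano group, on opposite sides of the double bond. The product `C=C[C:5]1=[N:2][O:3][C@@H:4](OC)[C@@H:7]1C#N` contains a five-membered ring. C5-C7 forms and O3-C4 forms, C5-N2 drops to a double bond, and C7-C4 drops to a single bond.

From the structures one would expect a reactive dipole to meet the doubly substituted alkene in a single step over a barrier that is easy to reach. The forecaster reasoned that the vinyl group on C5 stabilises the dipole by conjugation and so should add something to the barrier. It thought that the methoxy group on C4 would add a further cost where O3 attacks. The forecaster argued that trading pi bonding for two sigma bonds should release much energy, and it expected the conjugation given up by the alkene to take something away from that release.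

The convention comes before any number: unless something else is named, an energy here is an electronic energy at ωB97M-V/def2-TZVP on geometries from B3LYP-D3(BJ)/def2-SVP in the gas phase, and a barrier is counted from the separated molecules. For the saddle point, whose reacting atoms form a ring of five, the calculation gives a barrier of 12.2 kcal/mol in electronic energy above the separated molecules at ωB97M-V/def2-TZVP//B3LYP-D3(BJ)/def2-SVP in the gas phase. On this height, the blind forecast of 12.0 kcal/mol for the barrier in electronic energy above the separated molecules at ωB97M-V/def2-TZVP//B3LYP-D3(BJ)/def2-SVP in the gas phase lies 0.2 kcal/mol under the calculated value and counts as a hit. The ring closure itself comes out with a -47.5 kcal/mol reaction energy in electronic energy between the separate, relaxed molecules of the two sides at ωB97M-V/def2-TZVP//B3LYP-D3(BJ)/def2-SVP in the gas phase. The blind forecast of -43.0 kcal/mol for the reaction energy in electronic energy between the separate, relaxed molecules of the two sides at ωB97M-V/def2-TZVP//B3LYP-D3(BJ)/def2-SVP in the gas phase lies 4.5 kcal/mol over the calculated value.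

The same saddle point can be quoted in other kinds of energy. With vibrational zero-point levels included, going from electronic energy to electronic energy with zero-point energy at B3LYP-D3(BJ)/def2-SVP in the gas phase moves the barrier, counted from the separated molecules, by 0.4 kcal/mol, which counts as about the same. The enthalpy of activation is the difference in heat content between the saddle point and the starting molecules, thermal terms included. For this step, going from electronic energy to enthalpy at B3LYP-D3(BJ)/def2-SVP in the gas phase moves the barrier, counted from the separated molecules, by 0.0 kcal/mol, which counts as about the same. The free energy is another matter: going from electronic energy to free energy (harmonic, 1 atm) at B3LYP-D3(BJ)/def2-SVP in the gas phase raises the barrier, counted from the separated molecules, by 12.7 kcal/mol. Treating the low modes after Grimme leads to a barrier of 25.5 kcal/mol in free energy (low modes after Grimme, 1 atm) above the separated molecules at ωB97M-V/def2-TZVP//B3LYP-D3(BJ)/def2-SVP in the gas phase. With the standard state changed as well, the result is a barrier of 23.6 kcal/mol in free energy (low modes after Grimme, 1 M) above the separated molecules at ωB97M-V/def2-TZVP//B3LYP-D3(BJ)/def2-SVP in the gas phase.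

The level of theory is the next choice. Side by side, with the saddle point and the minima on both sides kept as optimised at B3LYP-D3(BJ)/def2-SVP, the barrier in electronic energy above the separated molecules in the gas phase comes to 8.1 kcal/mol at B3LYP-D3(BJ)/def2-SVP, 15.3 kcal/mol at M06-2X/def2-TZVP, 8.7 kcal/mol at PBE0-D3(BJ)/def2-SVP, 12.1 kcal/mol at ωB97X-D/def2-SVP and 12.2 kcal/mol at ωB97M-V/def2-TZVP. Against the geometry's own level, set against B3LYP-D3(BJ)/def2-SVP, M06-2X/def2-TZVP//B3LYP-D3(BJ)/def2-SVP raises the barrier, counted from the separated molecules, by 7.2 kcal/mol, both in electronic energy in the gas phase. A surrounding medium is the remaining setting. For acetonitrile, going from the gas phase to the SMD (solvation model based on density) continuum model of acetonitrile at B3LYP-D3(BJ)/def2-SVP, in electronic energy, raises the barrier, counted from the separated molecules, by 2.5 kcal/mol. For toluene, going from the gas phase to the SMD (solvation model based on density) continuum model of toluene at B3LYP-D3(BJ)/def2-SVP, in electronic energy, raises the barrier, counted from the separated molecules, by 2.3 kcal/mol.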